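Notes to self on a hydrogen shift. Reactant side as drawn: `N/[CH:2]=[C:7](\O)[CH:8]=[O:5]`, an aldehyde group on a carbon-carbon double bond whose inner carbon bears a hydroxyl group and whose outer carbon bears an amino group. Product side: `N[CH2:2][C:7](O)=[C:8]=[O:5]`, a ketene with the hydroxyl group still on the carbon next to the carbonyl carbon, and an aminomethyl group where the alkene end was. The aldehyde hydrogen H8 changes carbons in this step. The bond C8-H8 breaks and the bond C2-H8 forms. The bond C7-C2 drops to a single bond, and the bond C7-C8 rises to a double bond. At the transition state C2, C7, C8 and H8 make a four-membered ring, with O5 attached outside it on C8.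

The Wiberg bond orders (IAO basis, at B3LYP-D3(BJ)/def2-SVP) of the bonds that change, each at the reactant end of the path, at the transition state and at the product end: C2-H8 0.00, 0.41, 0.94; C8-H8 0.90, 0.41, 0.00; C7-C8 1.14, 1.46, 1.64; C8-O5 1.73, 1.80, 2.04; C7-C2 1.53, 1.09, 0.98.

The hydrogen H8 travels between C8, the aldehyde carbon, and C2, the carbon that carries the amino group. For these two bonds to H8, the bonds that form or break have come about equally far at the transition state: between 43% and 55% of their change in bond order.

Reactant end of the path, transition state, product end: in that order, the named atoms' IAO charges, at B3LYP-D3(BJ)/def2-SVP, in e: H8 0.09, 0.02, 0.12; C8 0.19, 0.24, 0.36; C7 0.08, -0.03, 0.01; C2 -0.03, 0.01, -0.13; O5 -0.44, -0.38, -0.28.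

C7 is the middle carbon of the three-carbon chain, the one holding the hydroxyl group, with C2 on one side and C8 on the other. In the computed charges, among the named atoms C7 has become more negative by 0.11 e on the way to the transition state, more than any other. The set of named atoms is H8, the three chain carbons and the carbonyl oxygen O5, which ends up as the ketene oxygen. Over this set, taken together, the named atoms bear less charge, whatever its sign, at the transition state than at either end of the path. On the timing for the same five atoms, about half of the shift in charge on the named atoms is done by the transition state.

For moving H8 across the chain from C8 to C2, the calculation finds a barrier in electronic energy above the minimum at the reactant end of the path at ωB97M-V/def2-TZVP//B3LYP-D3(BJ)/def2-SVP in the gas phase that comes to 70.3 kcal/mol.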